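`C[CH:2]=[N+:7]=[N-:4].c1ccc(CC[C:3]#[CH:6])cc1`

Five atoms close the ring in which the bonds change: C2, N7, N4, C6 and C3, joined in that order once the step is done. Take nothing about them on trust and start from the drawing: `C[CH:2]=[N+:7]=[N-:4].c1ccc(CC[C:3]#[CH:6])cc1>>C[C@@H:2]1[N:7]=[N:4][CH:6]=[C:3]1CCc1ccccc1`.

Read the left side atom by atom. In `C[CH:2]=[N+:7]=[N-:4]`, C2 bears a methyl group and a hydrogen and is double-bonded to N7, which carries the formal positive charge. N7 is double-bonded in turn to N4, the terminal atom, which carries the formal negative charge. In `[CH:6]#[C:3]CCc1ccccc1`, C6 is the terminal carbon with its hydrogen, C3 is its partner in the triple bond, and C3 carries a two-carbon chain that ends in a phenyl ring.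

The right side, `C[C@@H:2]1[N:7]=[N:4][CH:6]=[C:3]1CCc1ccccc1`, holds a five-membered ring and a phenyl ring. Check the neighbours in the new ring one by one: N7 is bonded to C2 and N4, N4 to N7 and C6, C6 to N4 and C3, C3 to C6 and C2. The methyl group stays on C2, the chain stays on C3, and C6 keeps its hydrogen. Neither nitrogen carries a formal charge on this side.

As drawn, from left to right, this step is a 1,3-dipolar cycloaddition of a diazo compound to an alkyne.

Two bonds form, C2-C3 and N4-C6. C2-N7 drops to a single bond. C3-C6 is drawn triple on the left and double on the right. Every atom on the left reappears on the right.

A sceptic asks for the terms of any number: unless the sentence names something else, read every energy as electronic energy at B3LYP-D3(BJ)/def2-SVP in the gas phase and every barrier as measured from the complex of the two partners. Bond orders are Wiberg bond orders in the IAO basis.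

How wide are the gaps C2-C3 and N4-C6 on the climb? 24% into the stretch of the path in which the bonds change, the electronic energy at B3LYP-D3(BJ)/def2-SVP in the gas phase stands at 15.5 kcal/mol above the complex of the two partners; C2-C3 is 2.36 Å long (bond order 0.21), N4-C6 is 2.39 Å long (0.18).

And where does the transition state lie? The transition state comes at 31% of the stretch of the path in which the bonds change.

How high does that transition state stand? The climb comes out as a 16.2 kcal/mol barrier above the complex of the two partners, in electronic energy at B3LYP-D3(BJ)/def2-SVP in the gas phase. Beside it stands an 18.3 kcal/mol barrier above the complex of the two partners, in electronic energy at ωB97M-V/def2-TZVP//B3LYP-D3(BJ)/def2-SVP in the gas phase.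

How far have the forming bonds come there, in terms of bond order? The two forming bonds have made 26% of their change in bond order at the transition state, on average: by that measure (under 40% early, over 60% late) it is early; where it lies on the way, in per cent of the stretch, is another measure.

The path has a single stage.

Now check C2-C3 and N4-C6 once more: how long are they past the transition state? 76% into the stretch of the path in which the bonds change, the electronic energy at B3LYP-D3(BJ)/def2-SVP in the gas phase stands at 17.4 kcal/mol below the complex of the two partners; C2-C3 is 1.72 Å long (bond order 0.88), N4-C6 is 1.87 Å long (0.79).

From the point at 76% of that stretch the energy has 34.5 kcal/mol yet to fall to the minimum at the product end of the path. The calculation gives a reaction energy of -51.9 kcal/mol between the minima at the two ends of the path, in electronic energy at B3LYP-D3(BJ)/def2-SVP in the gas phase.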